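`CC[C@]1(C=O)C[C@H:6]2[CH:7]=[CH:9][C@@H:4]1[C:8](=O)[O:1]2`

Two bonds have to break on this board, C4-C8 and C6-O1, and we write the step out in full to see what each of them holds: `CC[C@]1(C=O)C[C@H:6]2[CH:7]=[CH:9][C@@H:4]1[C:8](=O)[O:1]2>>O=[C:8]=[O:1].CC[C@]1(C=O)C[CH:6]=[CH:7][CH:9]=[CH:4]1`. The step drawn here, read from left to right, is a retro-Diels-Alder loss of carbon dioxide from the bicyclic adduct of a 2-pyrone and an alkene.

Let us read the left side slowly. A six-membered carbon ring carries a bridge, one ester group spanning two of its carbons. C8 is the carbonyl carbon of that bridge, bonded to C4 and to O1, and O1 is bonded to C6. C4 and C6 are therefore the two ring carbons that hold the bridge. On one side of the ring they are linked through C9 and C7, drawn with a double bond between them. On the other side, C4 is bonded directly to the ring carbon bearing the ethyl and formyl groups, and that carbon reaches C6 through a methylene group.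

Now the right side. Cut C4-C8 and C6-O1 and the bridge leaves as carbon dioxide, in which O1-C8 rises to a double bond. In the ring, C9-C7 drops to a single bond, while C4-C9 and C7-C6 each rise to a double bond. The six-membered ring stays, now with two double bonds, and the ethyl and formyl groups stay on their carbon.

For everything that comes, energies are given in electronic energy at B3LYP-D3(BJ)/def2-SVP in the gas phase and a barrier is counted from the minimum at the reactant end of the path, unless something else is named. On the bonds, the bond orders are of Wiberg's kind, in the IAO basis and the charges are IAO charges.

We walk along the path now and keep our eye on C6-O1 and C4-C8. At 4% of the stretch of the path in which the bonds change, the electronic energy at B3LYP-D3(BJ)/def2-SVP in the gas phase is 8.0 kcal/mol above the minimum at the reactant end of the path, with C4-C8 at 1.54 Å (bond order 0.92), C6-O1 at 1.65 Å (0.79).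

Do these two bonds change together or one after the other? Along the path C4-C8 lags behind C6-O1. Take the bond to oxygen: C6-O1 is half changed at 38% of the stretch of the path in which the bonds change. On the carbon side, C4-C8 is half changed at 60% of that stretch. Through all of this, along the path the bonds change in one stage.

Where does the transition state lie? The transition state lies at 52% of the stretch of the path in which the bonds change. How far have the bond changes come there? Judged by how far the bond changes have come at the transition state, 54% on average (under 40% early, over 60% late), the transition state is central; the per cent of the stretch says where it lies on the way, which is another measure. How high is that saddle point? The calculation has a barrier that comes to 30.4 kcal/mol in electronic energy above the minimum at the reactant end of the path at B3LYP-D3(BJ)/def2-SVP in the gas phase, with a barrier that comes to 37.3 kcal/mol in electronic energy above the minimum at the reactant end of the path at ωB97M-V/def2-TZVP//B3LYP-D3(BJ)/def2-SVP in the gas phase beside it.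

We go back to C6-O1 and C4-C8 at that place on the board. At 52% of the stretch of the path in which the bonds change, the electronic energy at B3LYP-D3(BJ)/def2-SVP in the gas phase is 30.4 kcal/mol above the minimum at the reactant end of the path, with C4-C8 at 1.78 Å (bond order 0.60), C6-O1 at 2.21 Å (0.25). The point at 52% of that stretch is not the path's end: its energy stands 37.8 kcal/mol above the minimum at the product end of the path. Across the step as a whole we have a -7.4 kcal/mol reaction energy in electronic energy between the minima at the two ends of the path at B3LYP-D3(BJ)/def2-SVP in the gas phase.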